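In `N/[CH:3]=[C:5](/O)C[C:8](O)=[O:2]>>N[C@@H:3]1[O:2][C@:8]2(O)C[C@@:5]21O`, C3 carries an amino group and one hydrogen, C5 carries a hydroxyl group, a methylene group links C5 to C8, and C8 carries a hydroxyl group and the doubly bonded O2.

In this step, as in every member of its class, a carbon-carbon bond forms, a carbon-oxygen bond forms, a carbon-carbon double bond becomes a single bond and a carbon-oxygen double bond becomes a single bond; the members are steps that start from one molecule, all from a public data set and recomputed here.

Of a structure only the changing bonds, and which of them have an atom in common, decide on membership; 9 non-hydrogen atoms is the largest member's size.

What is the reactant? It is one open chain of four carbons, C3, C5, the methylene carbon and C8, with the double bond C5-C3 at one end and a carboxylic acid at the other. C8 is the acid carbon and O2 its carbonyl oxygen.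

Which bonds change? Two bonds form. C8-C5 forms between the acid carbon and the hydroxyl-bearing alkene carbon, on either side of the methylene group. C3-O2 forms between the carbonyl oxygen and the carbon with the amino group. C5-C3 drops to a single bond, and C8-O2 drops to a single bond. At the saddle point C8, C5, C3 and O2 make up a ring of four atoms.

What is new in the product? Two rings share the C8-C5 bond: a four-membered ring of C3, O2, C8 and C5, and a three-membered ring of C5, C8 and the methylene carbon. C3 now bears O2 along with its amino group, and C5 and C8 each bear a hydroxyl group at the ring fusion.

The geometries come from B3LYP-D3(BJ)/def2-SVP; the barriers, electronic energies in the gas phase, count from the minimum at the reactant end of the path.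

The barrier of this step: 74.6 kcal/mol at B3LYP/def2-SVP; 74.7 kcal/mol at B3LYP-D3(BJ)/def2-SVP; the move, +0.1 kcal/mol.

The 118 steps of its class computed alike show -0.4 kcal/mol in the median for that change, eight of ten between -0.9 kcal/mol and +0.4 kcal/mol: this step lies inside that span.

The class's median move is small, -0.4 kcal/mol, so it is the allowance that counts; for a next step of this class computed alike, add the class's median to its barrier at B3LYP/def2-SVP and allow 0.8 kcal/mol either way for the barrier at B3LYP-D3(BJ)/def2-SVP: it held in eight of ten or more of these steps.

If nothing is added, this step's barrier at B3LYP/def2-SVP is 0.1 kcal/mol off the one at B3LYP-D3(BJ)/def2-SVP; once the median is added the distance is 0.5 kcal/mol (the sum: 74.2 kcal/mol): within the allowance; for this one step adding the median widens the miss.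

This step is itself among the 118 steps counted.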